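The ring of reacting atoms at the saddle point has five members, and the labels in the drawn reaction name them: `CC(=O)[CH:2]=[N+:8]=[N-:7].COC(OC)/[CH:6]=[CH:9]/C>>COC(OC)[C@@H:6]1[C@@H:2](C(C)=O)[N:8]=[N:7][C@H:9]1C`. C2, N8 and N7 belong to `CC(=O)[CH:2]=[N+:8]=[N-:7]`, where C2 carries the acetyl group. C6 and C9 belong to `C/[CH:9]=[CH:6]/C(OC)OC`, where C6 carries the carbon with two methoxy groups and C9 carries a methyl group.

Which bonds does the drawing ask for? C2-C6 and N7-C9 are the new bonds. C2-N8 drops to a single bond, and C6-C9 drops to a single bond. As drawn, from left to right, this step is a 1,3-dipolar cycloaddition of a diazo compound to an alkene.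

Where do the structures of this step come from? The saddle point and the minima on both sides were optimised at B3LYP-D3(BJ)/def2-SVP, the geometries' own level. Every other level here is a single point on those geometries.

What does going to each of those levels do to the barrier? What follows is electronic energy at B3LYP-D3(BJ)/def2-SVP in the gas phase, with each barrier counted from the separated molecules, wherever nothing else is named.

Take first the pair of single points that share one method and differ in basis set. In electronic energy in the gas phase, the change from B3LYP-D3(BJ)/def2-SVP to M06-2X/6-311+G(d,p)//B3LYP-D3(BJ)/def2-SVP raises the barrier, counted from the separated molecules, by 4.8 kcal/mol. With the second basis set of that pair, in electronic energy in the gas phase, the change from B3LYP-D3(BJ)/def2-SVP to M06-2X/def2-TZVP//B3LYP-D3(BJ)/def2-SVP raises the barrier, counted from the separated molecules, by 8.0 kcal/mol.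

Three single points with another method come next, each with its own basis set. In electronic energy in the gas phase, the change from B3LYP-D3(BJ)/def2-SVP to ωB97X-D/6-311+G(d,p)//B3LYP-D3(BJ)/def2-SVP raises the barrier, counted from the separated molecules, by 5.6 kcal/mol. For the second of these three, in electronic energy in the gas phase, the change from B3LYP-D3(BJ)/def2-SVP to ωB97X-D/def2-SVP//B3LYP-D3(BJ)/def2-SVP raises the barrier, counted from the separated molecules, by 3.2 kcal/mol. And for the third of the three, in electronic energy in the gas phase, the change from B3LYP-D3(BJ)/def2-SVP to ωB97X-D/def2-TZVP//B3LYP-D3(BJ)/def2-SVP raises the barrier, counted from the separated molecules, by 8.4 kcal/mol.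

How high, then, is the barrier itself at each level? In the calculation, the barrier in electronic energy above the separated molecules in the gas phase, always with the saddle point and the minima on both sides as optimised at B3LYP-D3(BJ)/def2-SVP, comes to 12.4 kcal/mol at B3LYP-D3(BJ)/def2-SVP, 17.2 kcal/mol at M06-2X/6-311+G(d,p), 20.4 kcal/mol at M06-2X/def2-TZVP, 18.0 kcal/mol at ωB97X-D/6-311+G(d,p), 15.6 kcal/mol at ωB97X-D/def2-SVP and 20.8 kcal/mol at ωB97X-D/def2-TZVP.

One question remains: what separates the two sides of the drawn reaction at these levels? For the geometries' own level the calculation finds a reaction energy of -32.7 kcal/mol in electronic energy between the separate, relaxed molecules of the two sides at B3LYP-D3(BJ)/def2-SVP in the gas phase. The first pair of single points gives a reaction energy of -36.6 kcal/mol in electronic energy between the separate, relaxed molecules of the two sides at M06-2X/6-311+G(d,p)//B3LYP-D3(BJ)/def2-SVP in the gas phase and a reaction energy of -32.9 kcal/mol in electronic energy between the separate, relaxed molecules of the two sides at M06-2X/def2-TZVP//B3LYP-D3(BJ)/def2-SVP in the gas phase. The other three give a reaction energy of -37.4 kcal/mol in electronic energy between the separate, relaxed molecules of the two sides at ωB97X-D/6-311+G(d,p)//B3LYP-D3(BJ)/def2-SVP in the gas phase, a reaction energy of -40.8 kcal/mol in electronic energy between the separate, relaxed molecules of the two sides at ωB97X-D/def2-SVP//B3LYP-D3(BJ)/def2-SVP in the gas phase and a reaction energy of -34.2 kcal/mol in electronic energy between the separate, relaxed molecules of the two sides at ωB97X-D/def2-TZVP//B3LYP-D3(BJ)/def2-SVP in the gas phase.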